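`O=[S:5]1(=O)[CH2:7][CH:4]=[CH:9][CH2:6]1>>O=[S:5]=O.[CH2:7]=[CH:4][CH:9]=[CH2:6]`

`O=[S:5]1(=O)[CH2:7][CH:4]=[C:9](c2ccc(Br)cc2)[CH2:6]1>>O=[S:5]=O.Brc1ccc([C:9]([CH:4]=[CH2:7])=[CH2:6])cc1`

One class holds both reactions shown: taken from left to right as drawn, either one is a cheletropic loss of sulfur dioxide from a 3-sulfolene to a diene.

In both reactions the left-hand side is one molecule, a five-membered ring of four carbons and one sulfur, the sulfur bearing two oxygens, and the right-hand side is two molecules, sulfur dioxide and a diene. The ring sulfur is S5, bonded to C7 and C6; C4 and C9 are the doubly bonded ring carbons. For the hydrogen member and the 4-bromophenyl member alike, C7-S5 and C6-S5 break, which leaves S5 with its two oxygens as one molecule and the chain C7, C4, C9, C6 as the other. C7-C4 rises to a double bond, and so does C9-C6, while C4-C9 drops to a single bond. No new pair of atoms is joined. The one group that is changed stands on C9: a hydrogen in the hydrogen member, a 4-bromophenyl group in the 4-bromophenyl member. C9 is itself an atom whose bonds change, and it lies next to C6, one of the two carbons that lose their bond to S5. On the right-hand side the group is on C9 again, now an inner carbon of the diene, bonded to C4 and to the methylene end C6.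

Which member has the lower, that is the more negative, reaction energy is said only for differences above 1.0 kcal/mol; neither the kind of energy nor the medium changes: each number is an electronic reaction energy in the gas phase; right-hand side less left-hand side, taken between the separate, relaxed molecules of the two sides: that is either member's reaction energy; reactants and products keep the structures optimised at B3LYP-D3(BJ)/def2-SVP, at whichever level their energy is computed.

At B3LYP-D3(BJ)/def2-SVP, 6.0 kcal/mol is computed as the reaction energy of the hydrogen member, 9.3 kcal/mol as that of the 4-bromophenyl member: a difference of 3.3 kcal/mol, and the hydrogen member lies lower.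

The reaction energies at B3LYP-D3(BJ)/def2-TZVP are 11.8 kcal/mol (the hydrogen member) and 14.4 kcal/mol (the 4-bromophenyl member); the hydrogen member's reaction energy is the lower of the two, by 2.6 kcal/mol.

The difference, the 4-bromophenyl member's reaction energy less the hydrogen member's, is itself a reaction energy: that of a formal exchange, the 4-bromophenyl member's reaction run forwards and the hydrogen member's run backwards.

The hydrogen member's reaction energy shifts by +5.8 kcal/mol between B3LYP-D3(BJ)/def2-SVP and B3LYP-D3(BJ)/def2-TZVP; the 4-bromophenyl member's shifts by +5.1 kcal/mol; that takes the difference from +3.3 kcal/mol to +2.6 kcal/mol: a change of 0.7 kcal/mol.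

From 294 reactions of this class 438 pairs were formed and counted: a pair's difference changes by a median of 0.6 kcal/mol, against 4.2 kcal/mol for a reaction energy alone, both as sizes; in eight pairs out of ten the change is 1.3 kcal/mol or less; a lower member can be named at B3LYP-D3(BJ)/def2-SVP in 330 pairs: at B3LYP-D3(BJ)/def2-TZVP the same member is lower in 299, the other in none, and the call is too close in 31; the pairs counted for the class include this pair.

Given a further pair from this class, the difference at B3LYP-D3(BJ)/def2-SVP is kept as the estimate at B3LYP-D3(BJ)/def2-TZVP, with 1.3 kcal/mol either way covering eight cases out of ten; in 299 of the 330 ranked pairs the lower member stays the same; for a single reaction energy the median shift is 4.2 kcal/mol: at least twice a difference's 0.6 kcal/mol; agreement between the two settings is counted; the accuracy of either level is a separate matter.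

In this pair the difference changes by 0.7 kcal/mol, within the rule's 1.3 kcal/mol; the ranking is the same both times: the hydrogen member lies lower at B3LYP-D3(BJ)/def2-SVP and at B3LYP-D3(BJ)/def2-TZVP.

How often such an estimate holds was counted on some computed cases of the class; for further cases it may hold less often.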